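The groups on the reacting atoms can be read straight off the drawing: `C/[N+:6]([CH2-:2])=[CH:10]/[C:8](C)=[O:9].CO[C:3]#[CH:7]>>CO[C:3]1=[CH:7][C@H:10]([C:8](C)=[O:9])[N:6](C)[CH2:2]1`. As drawn, from left to right, this step is a 1,3-dipolar cycloaddition of an azomethine ylide to an alkyne.

On the left, the ylide has a methyl group on N6, which carries the formal plus charge. N6 is double-bonded to C10 and single-bonded to C2, a methylene end with the formal minus charge. C10 bears one hydrogen and an acetyl group, whose carbonyl carbon is C8 and whose oxygen is O9. The alkyne is a terminal one: C7 bears a hydrogen, and C3 bears a methoxy group. On the right stands one neutral molecule with a five-membered ring of C3, C7, C10, N6 and C2. The new bonds are C10-C7 and C2-C3. C7-C3, a triple bond on the left, is a double bond on the right. The double bond between N6 and C10 is gone: N6 has three single bonds on the right, to its methyl group, to C2 and to C10, and neither formal charge remains. C10 is a stereocentre in the product, carrying its hydrogen and the acetyl group. No two atoms joined on the left come apart on the right.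

All energies are electronic energies in the gas phase; reaction energies are differences between the separate, relaxed molecules of the two sides; both levels are run on one set of geometries, from B3LYP-D3(BJ)/def2-SVP. The reaction energy of this step is -78.8 kcal/mol at B3LYP-D3(BJ)/def2-SVP, -82.5 kcal/mol at ωB97M-V/def2-TZVP, a shift of -3.7 kcal/mol. Over 482 counted steps of this class, shifts run from -5.5 kcal/mol to -1.4 kcal/mol in eight cases of ten, with a median of -3.8 kcal/mol; this step is among those counted and lies inside that span. With a further step of this class in hand, its reaction energy at B3LYP-D3(BJ)/def2-SVP less 3.8 kcal/mol stands for the one at ωB97M-V/def2-TZVP, usually to within 2.4 kcal/mol, that span's farthest reach from its median; the margin tells how well the one level can stand in for the other in this class, not how accurate either is. For this step the rule yields -78.8 kcal/mol less 3.8 kcal/mol, that is -82.6 kcal/mol; the value computed at ωB97M-V/def2-TZVP is -82.5 kcal/mol; the difference, 0.1 kcal/mol, is inside the margin.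

How often such an estimate holds was counted on some computed cases of the class; for further cases it may hold less often.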